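`CC(C)(C)[CH:7]=[N+:2]=[N-:4].COC(=O)[C:3]#[C:5]C(F)(F)F`

Two bonds have to be made, C7-C5 and N4-C3, and none has to be broken outright, in the reaction `CC(C)(C)[CH:7]=[N+:2]=[N-:4].COC(=O)[C:3]#[C:5]C(F)(F)F>>COC(=O)[C:3]1=[C:5](C(F)(F)F)[C@@H:7](C(C)(C)C)[N:2]=[N:4]1`. The step drawn here, read from left to right, is a 1,3-dipolar cycloaddition of a diazo compound to an alkyne. On the left stands `CC(C)(C)[CH:7]=[N+:2]=[N-:4]`, in which C7 carries one hydrogen and a carbon bearing three methyl groups, and is doubly bonded to N2. N2 bears the formal positive charge, and the terminal atom N4 bears the formal negative charge. The second molecule on the left is `COC(=O)[C:3]#[C:5]C(F)(F)F`, an alkyne whose triple bond joins C3 and C5, neither of which carries a hydrogen. C5, the partner of C7 in the new bond, carries the trifluoromethyl group; C3, the partner of N4, carries the methyl ester group. On the right stands `COC(=O)[C:3]1=[C:5](C(F)(F)F)[C@@H:7](C(C)(C)C)[N:2]=[N:4]1`, a single molecule with a five-membered ring made up of C3, C5, C7, N2 and N4. C7-N2 drops to a single bond. C5-C3 drops to a double bond. The formal charges on N2 and N4 are gone in the product, where each of these nitrogens has two ring neighbours and no substituent. C7 is bonded to three atoms on the left and to four on the right: its hydrogen, the carbon bearing the three methyl groups, N2 and C5. These four are all different. C7 is a stereocentre in the product, and one configuration is drawn.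

Reaction energies are differences between the separate, relaxed molecules of the two sides; one set of geometries, optimised at B3LYP-D3(BJ)/def2-SVP, serves both levels; electronic energies in the gas phase are used throughout. The reaction energy of this step is -61.9 kcal/mol at B3LYP-D3(BJ)/def2-SVP, -53.8 kcal/mol at B3LYP-D3(BJ)/def2-TZVP; the shift is +8.1 kcal/mol. Among the 479 steps counted for this class, the median shift is +5.4 kcal/mol, with eight of ten between +4.5 kcal/mol and +7.5 kcal/mol; this step, one of those counted, lies over that span. For a further step of this class, the reaction energy at B3LYP-D3(BJ)/def2-TZVP is estimated as the one at B3LYP-D3(BJ)/def2-SVP plus 5.4 kcal/mol; 2.1 kcal/mol is the margin (how far that span reaches from its median); the margin is on the shift between the two levels alone, not on how accurate either level is. For this step the rule yields -61.9 kcal/mol plus 5.4 kcal/mol, that is -56.5 kcal/mol, against -53.8 kcal/mol at B3LYP-D3(BJ)/def2-TZVP, 2.7 kcal/mol away, outside the margin. With the geometries unchanged, a better level, ωB97M-V/def2-TZVP, gives this step a reaction energy of -64.0 kcal/mol.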